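At the reactant end of the path, before any bond has started to change, one molecule stands alone. The whole step, drawn with labels on the reacting atoms, is `CN(C)C(=O)[C:7]1=[CH:1][C@H:8](C)[S:6](=O)(=O)[CH2:9]1>>CN(C)C(=O)[C:7](/[CH:1]=[CH:8]\C)=[CH2:9].O=[S:6]=O`. As drawn, from left to right, this step is a cheletropic loss of sulfur dioxide from a 3-sulfolene to a diene.

What is the starting molecule? Its plain structure is `C[C@H]1C=C(C(=O)N(C)C)CS1(=O)=O`. It holds a ring of five atoms: C7, C1, C8, S6 and C9, in that order around the ring, with C9 closing back onto C7. The ring has one carbon-carbon double bond, C1-C7. The sulfur atom S6 carries two oxygens, each doubly bonded, and its two carbon neighbours are C8 and C9.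

What comes out at the other end? Two molecules do. The sulfur atom departs with both of its oxygens as sulfur dioxide, `O=S=O`. The four carbons C9, C7, C1 and C8 remain joined in an open chain, and with their groups they make up the diene `C=C(/C=C\C)C(=O)N(C)C`.

Which bonds change? Two bonds break, C8-S6 and C9-S6, and these are the two links that hold the sulfur atom in the ring. No bond forms between atoms that were apart. The remaining changes lie within the carbon chain. C8-C1 rises to a double bond. C7-C9 rises to a double bond. C1-C7 drops to a single bond.

What do the reacting atoms carry? C7 bears the dimethylamide group, attached through its carbonyl carbon, and keeps it in the diene. C1 bears one hydrogen and no other group. C8 bears a methyl group and one hydrogen, and it is a stereocentre in the starting molecule. C9 is a methylene carbon with no substituent, and it becomes the methylene end of the diene.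

How do the two carbons bonded to sulfur stand relative to the amide-bearing carbon? C7 is bonded to C9 directly, while C1 stands between C7 and C8. Of the two carbons that part from S6, C8 bears the methyl group and C9 bears only hydrogens. In the diene, the double bond between C8 and C1 is drawn cis, with the methyl group and C7 on one side.

At B3LYP-D3(BJ)/def2-SVP in the gas phase: electronic energies, counted from the minimum at the reactant end of the path; a bond's progress is the share made of its change in Wiberg bond order between the path's two ends. 22.1 kcal/mol up to the saddle point, +1.5 kcal/mol from end to end of the path. The saddle point has C8-S6 at 2.42 Å (bond order 0.29) and C9-S6 at 2.31 Å (bond order 0.36). At the saddle point the two breaking bonds have come 59% of their way on the mean; its class, 408 steps computed alike, has a median of 54%, with eight of ten from 50% to 58%: this step lies at the upper edge of that span, within a point of its end. These steps split at their median reaction energy, +1.1 kcal/mol: the half with the lower reaction energies has its saddle points at a median of 54%, the other half at 55%: within a point of each other: in this class the two halves do not part; this step is of the half with the higher reaction energies. Its class beside two others computed alike, in the order of their median reaction energies; each gives that median and the median of how far the bonds have come at the saddle points: a 1,3-dipolar cycloaddition of a sulfine (a thiocarbonyl oxide) to an alkyne, 405 steps: -57.5 kcal/mol, 30%; a 4 pi electrocyclic ring closure of a pentadienyl cation, 43 steps: -19.5 kcal/mol, 29%; this step's class, 408 steps: +1.1 kcal/mol, 54%. In this step's class the bonds have come within 4 points of the class's median in eight of ten or more of the steps: so much to allow for on a next step of the class. On the same geometries the more reliable ωB97M-V/def2-TZVP gives this step a barrier of 37.6 kcal/mol and a reaction energy of +14.8 kcal/mol. At ωB97M-V/def2-TZVP the median reaction energy for this step's class would be about +14 kcal/mol in place of +1.1 kcal/mol. At ωB97M-V/def2-TZVP the median reaction energy for the 1,3-dipolar cycloaddition of a sulfine to an alkyne would be about -50 kcal/mol in place of -57.5 kcal/mol.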